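We begin at the reactant end of the path, with the whole step on the board: `Cc1cc(C(C)C)c[n:1][c:3]1[N:7]=[N+:4]=[N-:5]>>Cc1cc(C(C)C)c[n:1]2[c:3]1[n:7][n:4][n:5]2`. Left of the arrow stands `Cc1cc(C(C)C)c[n:1][c:3]1[N:7]=[N+:4]=[N-:5]`, and right of it stands `Cc1cc(C(C)C)c[n:1]2[n:5][n:4][n:7][c:3]12`. Let us read the left side slowly, atom by atom. The six-membered ring holds one nitrogen, N1, and five carbons. C3 is the ring carbon joined to N1, and C3 carries the azide chain. The chain runs N7, N4, N5. N7 is bonded to C3, N4 in the middle bears the formal positive charge, and N5 at the open end bears the formal negative charge. Two other groups stand on the ring: a methyl group on the carbon next to C3, and an isopropyl group on the carbon opposite C3. Neither of them carries a label.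

Now the right side. N5 is bonded to N1, and N1-N5 is the one bond drawn as new. Nothing is drawn as broken. A five-membered ring of four nitrogens and one carbon is fused to the six-membered ring, and the two rings share one edge. The drawing of the right side carries no formal charges.

As drawn, from left to right, this step is an azide-tetrazole ring closure.

We fix our terms now. By bond order is meant the Wiberg bond order in the IAO basis. Unless the sentence names something else, read every energy as electronic energy at B3LYP-D3(BJ)/def2-SVP in the gas phase and every barrier as measured from the minimum at the reactant end of the path.

We put a finger on N1-N5, and once 26% of the stretch of the path in which the bonds change lies behind, the electronic energy at B3LYP-D3(BJ)/def2-SVP in the gas phase has come to 18.2 kcal/mol above the minimum at the reactant end of the path; N1-N5 measures 2.21 Å (bond order 0.24).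

Where does the transition state lie? The transition state comes at 46% of the stretch of the path in which the bonds change.

How high does that saddle point stand? The calculation finds a 19.6 kcal/mol barrier in electronic energy above the minimum at the reactant end of the path at B3LYP-D3(BJ)/def2-SVP in the gas phase, with a 19.3 kcal/mol barrier in electronic energy above the minimum at the reactant end of the path at ωB97M-V/def2-TZVP//B3LYP-D3(BJ)/def2-SVP in the gas phase beside it.

How far has the bond change come at that point? Judged by how far the bond change has come at the transition state, 35% (under 40% early, over 60% late), the transition state is early; the per cent of the stretch says where it lies on the way, which is another measure. Along the path the bonds change in one stage.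

And where on the stretch does N1-N5 reach the middle of its change? N1-N5 has made half of its change by 60% of the stretch of the path in which the bonds change.

N5 and N1 stay our atoms to watch, and once 97% of the stretch of the path in which the bonds change lies behind, the electronic energy at B3LYP-D3(BJ)/def2-SVP in the gas phase has come to 4.7 kcal/mol above the minimum at the reactant end of the path; N1-N5 measures 1.44 Å (bond order 1.09).

At 97% of that stretch the path is not yet at its end: the energy there lies 5.1 kcal/mol above the minimum at the product end of the path. For the whole step we have a -0.4 kcal/mol reaction energy in electronic energy between the minima at the two ends of the path at B3LYP-D3(BJ)/def2-SVP in the gas phase.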